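Two nitrogens flank one carbon in `COC/[N:7]=[CH:1]/[N:5](C)[C:9](C)=O>>COC[N:7](/[CH:1]=[N:5]/C)[C:9](C)=O`, and the groups that they carry differ. As drawn, from left to right, this step is a 1,3-shift of an acyl group between the two nitrogens of an amidine.

C1 bears one hydrogen and stands between the two nitrogens, joined to N7 by a double bond and to N5 by a single bond. In the reactant, N7 carries one substituent beyond C1: the methoxymethyl group, bonded through its methylene carbon, whose oxygen bears a methyl group. N5 has three single bonds: to C1, to a methyl group and to C9. C9 is the carbonyl carbon of the acetyl group; it bears a methyl group and a doubly bonded oxygen, and its remaining bond runs to N5. N5 is therefore a nitrogen of the amidine and, in the same molecule, the nitrogen of an amide unit. Both molecules are open chains, and they are isomers of each other.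

Four bonds change. The C9-N7 bond forms and the C9-N5 bond breaks, so one sigma bond is made and one is lost. N5-C1 rises to a double bond, and C1-N7 drops to a single bond. The methoxymethyl group, the methyl group on N5 and the hydrogen on C1 each stay on their atoms, and the methyl group and the oxygen on C9 stay on that carbon. New in the product are the bond that gives N7 the acetyl group, which it bears alongside the methoxymethyl group and C1, and the double bond from C1 to N5, which leaves N5 with its methyl group as its one substituent beyond C1.

In this class one molecule passes through the saddle point; level, geometries and harmonic frequencies: B3LYP-D3(BJ)/def2-SVP, gas phase; both barriers count from the reactant at its lowest located minimum. Added here is the change in zero-point energy, the energy that a molecule's vibrations keep even at absolute zero. This reaction's barrier: 38.9 kcal/mol in electronic energy, 37.3 kcal/mol with zero-point energy; the correction is -1.6 kcal/mol. 59 reactions of the class are counted: their median correction is -1.7 kcal/mol, and four of five run from -2.0 kcal/mol to -1.4 kcal/mol. A margin of 0.3 kcal/mol around the electronic barrier less 1.7 kcal/mol took in at least four in five of these reactions: keep it for a further reaction. Here: 38.9 kcal/mol less 1.7 kcal/mol leaves 37.2 kcal/mol, against 37.3 kcal/mol computed: 0.1 kcal/mol apart, inside the margin.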